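A student asks: in `[CH2:1]=[NH+:5][CH2-:8].C[C:9](C)=[CH:4]C(F)F>>C[C:9]1(C)[CH2:1][NH:5][CH2:8][C@@H:4]1C(F)F`, how high is the barrier, how long are the two forming bonds at the transition state, and does that transition state come early?

The forecaster thought that a ylide bare on both carbon ends should be a very reactive dipole. The step drawn here, read from left to right, is a 1,3-dipolar cycloaddition of an azomethine ylide to an alkene. Partner A is `[CH2:1]=[NH+:5][CH2-:8]`, which bears C1, N5 and C8, and partner B is `C[C:9](C)=[CH:4]C(F)F`, which bears C4 and C9. Two new carbon-carbon bonds form here, C1-C9 and C8-C4, and the product is a five-membered ring that holds N5. Two methyl groups stand on C9, and the difluoromethyl group stands on C4.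

Now take the forecaster's reasoning step by step. The forecaster reasoned that the two ends of the ylide would be equivalent, so any difference between the new bonds should come from the alkene. It reasoned that the difluoromethyl group would pull electron density from C4 and make that carbon the more electrophilic end, which is probably a mistake, since in the usual picture that end is the far carbon, C9. It assumed that C9 with its two methyl groups would be the less accessible end. The ylide terminus should then engage C4 first, and C8-C4 should be shorter than C1-C9 at the transition state. The forecaster expected an early transition state because it judged the dipole so reactive and the step so strongly exothermic. It thought the trisubstituted alkene would push the barrier above that of a plain alkene.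

Now to the calculation, and first to your question about height. Energies are given in electronic energy at ωB97M-V/def2-TZVP//B3LYP-D3(BJ)/def2-SVP in the gas phase, unless something else is named, and a barrier is counted from the separated molecules. Reaching the saddle point costs each partner something. The electronic distortion energy of partner A at B3LYP-D3(BJ)/def2-SVP in the gas phase, 5.1 kcal/mol, and that of partner B, 6.0 kcal/mol, are about the same. Against that stands an electronic interaction energy of -16.4 kcal/mol between the two distorted partners at the transition state at B3LYP-D3(BJ)/def2-SVP in the gas phase. On the orbital side, the gap from the HOMO of partner B to the LUMO of partner A at B3LYP-D3(BJ)/def2-SVP, 7.3 eV, is larger than the gap from the HOMO of partner A to the LUMO of partner B at B3LYP-D3(BJ)/def2-SVP, 4.0 eV. Over the whole step the calculation gives a -74.1 kcal/mol reaction energy in electronic energy between the separate, relaxed molecules of the two sides at ωB97M-V/def2-TZVP//B3LYP-D3(BJ)/def2-SVP in the gas phase. The climb itself comes to a barrier of 5.2 kcal/mol in electronic energy above the complex of the two partners at ωB97M-V/def2-TZVP//B3LYP-D3(BJ)/def2-SVP in the gas phase. The same saddle point has a barrier of -1.7 kcal/mol in electronic energy above the separated molecules at ωB97M-V/def2-TZVP//B3LYP-D3(BJ)/def2-SVP in the gas phase. The blind forecast of 9.0 kcal/mol for the barrier in electronic energy above the separated molecules at ωB97M-V/def2-TZVP//B3LYP-D3(BJ)/def2-SVP in the gas phase lies 10.7 kcal/mol over the calculated value. Counted from the separated molecules this barrier is negative: the two first bind to a complex 6.9 kcal/mol below them, and the saddle point still lies below where they started.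

Now the geometry of that saddle point. The optimised structure has a C1-C9 distance of 2.52 Å at the transition state. The forecast of 2.38 Å for C1-C9 is 0.14 Å shorter than the calculated value and counts as a hit. For the other new bond it has a C8-C4 distance of 2.52 Å. The forecast of 2.15 Å for C8-C4 is 0.37 Å shorter than the calculated value.

You also asked how far the bonds have come. By bond order is meant the Wiberg bond order in the IAO basis, at B3LYP-D3(BJ)/def2-SVP. The forming bonds carry a C1-C9 bond order of 0.22 at the transition state and a C8-C4 bond order of 0.21. Within the two partners the structure shows a C1-N5 bond order of 1.35, an N5-C8 bond order of 1.37 and a C9-C4 bond order of 1.62. The path runs in one stage, and along the path C1-C9 and C8-C4 change together. The two forming bonds have made 22% of their change in bond order on average at the transition state. The blind forecast that the transition state would be early holds: the saddle point is early.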